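In `C[N@@+:3](c1cccnc1)([CH2:6][C:7]#[CH:5])[O-:4]>>C[N:3](c1cccnc1)[O:4][CH:5]=[C:7]=[CH2:6]`, C5-O4 has to be made and C6-N3 has to be broken. As drawn, from left to right, this step is a [2,3] shift of propargylamine N-oxides to O-allenyl hydroxylamines.

What is the reactant? It is a propargylamine N-oxide. N3 bears a formal positive charge and four different groups: O4, a methyl group, the methylene carbon C6, and a pyridine ring bonded through a ring carbon two bonds away from the ring nitrogen. O4 bears a formal negative charge and has no other partner. C6 is joined through C7 to C5, the terminal alkyne carbon, which holds one hydrogen.

What is the product? It is an O-allenyl hydroxylamine with no formal charges. N3 has three bonds, to the methyl group, the pyridine ring and O4, and O4 links N3 to C5.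

What becomes of the carbon chain? C7-C6 rises to a double bond. C5-C7, triple in the reactant, is a double bond in the product. C7 stands between C5, which holds O4 and one hydrogen, and C6, a methylene end with two hydrogens.

Barriers are heights above the reactant at its lowest located minimum; no structure was relaxed in a solvent model: each such model acts on the gas-phase geometries as they are; one level serves throughout, B3LYP-D3(BJ)/def2-SVP, and the energies are electronic. For this step the calculation gives a barrier of 12.7 kcal/mol in the gas phase and of 14.6 kcal/mol in a conductor-like polarizable continuum model of acetonitrile, a shift of +1.9 kcal/mol with the change of medium. Looking at all 36 counted steps of this class, the median of the shifts is +2.7 kcal/mol, and +1.8 kcal/mol to +4.4 kcal/mol is the span of eight in ten; this step belongs to those counted and lies within that span. With a further step of the class in view, the estimate of the barrier in the conductor-like model of acetonitrile is the value in the gas phase plus 2.7 kcal/mol; the margin on that is 1.7 kcal/mol (so far does the span reach from its median); that margin is on the change of medium alone; more than half of the median shift is margin here (1.7 kcal/mol of 2.7 kcal/mol): the direction carries to a further step, the size much less so. This step's barrier by the rule is 12.7 kcal/mol plus 2.7 kcal/mol, which is 15.4 kcal/mol; computed in the conductor-like model of acetonitrile, the barrier is 14.6 kcal/mol; the gap, 0.8 kcal/mol, lies inside the margin; with nothing added the gap would be 1.9 kcal/mol. B3LYP-D3(BJ)/def2-SVP puts this step's gas-phase barrier too low: on the same geometries ωB97M-V/def2-TZVP gives 22.7 kcal/mol.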